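Look at the drawing with me: `[c:1]1c(OC[CH:6]=[CH2:4])c(c(cc1)F)N/N=C1\C(=N\[H])ON=C1N>>c1c(c(N/N=C2/C(=NO/C2=N\[H])N)c2[c:1]([CH2:4][CH:6]CO2)c1)F`. Start with what sits around the reacting atoms. C1 is a carbon of the benzene ring, it carries no substituent, and it holds the unpaired electron. Next to C1 stands the ring carbon that bears the oxygen of the allyloxy group. From that oxygen the group runs through a methylene unit to C6, and C6 is doubly bonded to the terminal carbon C4. Further round the ring you find a nitrogen substituent, which links to a five-membered ring, and then a fluorine.

Which bonds change? Read it off the two sides: C4-C1 forms, and C4-C6 drops to a single bond. In the product the unpaired electron sits on C6. This is a six-membered ring closure by an aryl radical on an allyl group.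

So you have some questions to ask. How far apart are C4 and C1 in the transition structure? How much has C4-C6 stretched there? And what is the barrier?

Begin with the alkene: the reactant has C4-C6 measuring 1.32 Å in the path's first minimum. The transition state shows C4-C1 at 2.33 Å at the saddle point and C4-C6 measuring 1.34 Å at the saddle point. Then compare the product, with C4-C1 at 1.51 Å at the path's product end and C4-C6 measuring 1.48 Å at the product end.

Now to the energies: the scale is gas-phase electronic energy, from the minimum at the start of the path. OrbMol v2 (a neural network potential) yielded the structures and energies. What does closing this ring cost? The calculation returns a 6.9 kcal/mol barrier. And where does the step finish? For the step as a whole you have a -40.1 kcal/mol reaction energy, between the minima at either end. The path was traced from one starting conformer. The potential was trained to match ωB97M-V in def2-TZVPD.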